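Start with what the forecaster could see, and what not. It had the two drawn structures, the list of bonds that change, and nothing else: no energy, no length, no geometry of the saddle point. You have the same view for the moment. The reactant is `C=[C:4]=[N:2][CH:5]1[CH2:6][CH:3]1[OH:1]`, the product `C=[C:4](/[N:2]=[CH:5]\[CH:3]=[CH2:6])[OH:1]`. A three-membered ring of C5, C6 and C3 carries the hydroxyl oxygen O1 on C3 and the nitrogen N2 on C5. N2 is doubly bonded to C4, and C4 holds a second double bond to a terminal methylene group.

What has to happen? C4-O1 forms, C3-O1 breaks, and C5-C6 breaks, so the small ring opens. The hydroxyl group moves from one carbon to another. The reacting atoms O1, C3, C6, C5, N2 and C4 form a ring of six atoms at the transition state.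

How did the forecast go from there? The forecaster reasoned that cutting a carbon-oxygen single bond with little help would be costly. It reasoned that the oxygen would have to swing across the nitrogen to reach C4, and that this would keep the barrier above those of ordinary pericyclic shifts. The opening of the small ring and an electrophilic C4 were expected to take something off again. For the geometry, the forecaster thought that both carbon-oxygen bonds would have to be partly present at the top. It pictured the oxygen roughly midway, with the breaking bond expected to be the longer of the two. The forecaster argued that the need to bring C4 close would keep the saddle point central.

Now to the calculation, geometry before energy. Where does the oxygen sit at the top? The optimised saddle point has C4-O1 measuring 1.85 Å at the transition state, on the way to C4-O1 measuring 1.36 Å at the product end of the path. The blind forecast of 1.95 Å for C4-O1 at the transition state was 0.10 Å too long, which counts as a hit. And the bond that O1 is leaving? It starts as C3-O1 measuring 1.38 Å at the reactant end of the path and appears at the top as C3-O1 measuring 1.51 Å at the transition state. On this distance, the forecast of 2.05 Å for C3-O1 was 0.54 Å too long. The ring bond, for its part, goes from C5-C6 measuring 1.52 Å at the reactant end of the path to C5-C6 measuring 2.19 Å at the transition state.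

How far has each bond come? A word on terms: by bond order is meant the Wiberg bond order in the IAO basis, by charge the IAO charge, at B3LYP-D3(BJ)/def2-SVP. Counted that way, C4-O1 stands at 41% of its change in bond order at the transition state, C5-C6 stands at 54% of its change in bond order and C3-O1 stands at 24% of its change in bond order. As for the sequence of the two breaking bonds, along the path C5-C6 changes before C3-O1. On average the three forming and breaking bonds stand at 40% of their change in bond order at the transition state. That brings you to the place of the saddle point on the path: the blind forecast that the transition state would be central does not hold: the saddle point is early.

Finally, how high is the climb? The convention comes once: what follows is electronic energy at ωB97M-V/def2-TZVP on geometries from B3LYP-D3(BJ)/def2-SVP in the gas phase wherever nothing else is named, with each barrier counted from the minimum at the reactant end of the path. The two ends of the path are linked by a reaction energy in electronic energy between the minima at the two ends of the path at ωB97M-V/def2-TZVP//B3LYP-D3(BJ)/def2-SVP in the gas phase that comes to -13.6 kcal/mol. For the climb itself the calculation gives a barrier of 58.6 kcal/mol in electronic energy above the minimum at the reactant end of the path at ωB97M-V/def2-TZVP//B3LYP-D3(BJ)/def2-SVP in the gas phase. The blind forecast of 37.0 kcal/mol for the barrier in electronic energy above the minimum at the reactant end of the path at ωB97M-V/def2-TZVP//B3LYP-D3(BJ)/def2-SVP in the gas phase was 21.6 kcal/mol too low.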